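`C1CCC(C[C:9](=[O:6])[CH2:3][SiH3:8])C1>>C1CCC(C[C:9]([O:6][SiH3:8])=[CH2:3])C1`

`COC(=O)CC[C:9](=[O:6])[CH2:3][SiH3:8]>>COC(=O)CC[C:9]([O:6][SiH3:8])=[CH2:3]`

Each of the two reactions drawn here, read from left to right, is a 1,3-shift of a silyl group from carbon to oxygen.

The single change between the two structures is one group: a cyclopentyl ring in the cyclopentyl member, a (methoxycarbonyl)methyl chain in the (methoxycarbonyl)methyl member. Each reactant is a ketone with carbonyl carbon C9 and carbonyl oxygen O6. On one side, C9 carries the methylene carbon C3, which bears the silyl group through its silicon atom, Si8. On the other side, C9 carries an unlabelled methylene, and the varied group stands on that methylene. The varied group therefore sits on no reacting atom but on a neighbour of one: its own point of attachment lies two bonds from C9 and three from O6 and C3. In both reactions, Si8-O6 forms and Si8-C3 breaks. C3-C9 rises to a double bond, and C9-O6 drops to a single bond. The cyclopentyl group is a saturated ring of five carbons, joined through one ring carbon. The (methoxycarbonyl)methyl group is a methylene capped by a methyl ester, and that ester is drawn alike on both sides of the arrow. Each product is a silyl enol ether: C3 is a terminal methylene, and O6 links C9 to Si8.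

Both members' barriers are counted from the reactant at its lowest located minimum; every barrier below is an electronic energy in the gas phase; gaps of 1.0 kcal/mol or less are left uncalled; both levels are asked on one set of geometries, optimised at B3LYP-D3(BJ)/def2-SVP.

At B3LYP-D3(BJ)/def2-SVP the barrier is 31.8 kcal/mol for the cyclopentyl member and 32.2 kcal/mol for the (methoxycarbonyl)methyl member: 0.4 kcal/mol apart, and so too close to call.

The cyclopentyl member comes to a barrier of 30.7 kcal/mol at B3LYP-D3(BJ)/def2-TZVP, the (methoxycarbonyl)methyl member to one of 29.5 kcal/mol; the gap is 1.2 kcal/mol, and the lower barrier is the (methoxycarbonyl)methyl member's.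

The cyclopentyl member's barrier moves by -1.1 kcal/mol from B3LYP-D3(BJ)/def2-SVP to B3LYP-D3(BJ)/def2-TZVP, the (methoxycarbonyl)methyl member's by -2.7 kcal/mol; the (methoxycarbonyl)methyl member's barrier less the cyclopentyl member's makes a gap of +0.4 kcal/mol before the change and of -1.2 kcal/mol after, a move of 1.6 kcal/mol.

Among 196 counted pairs that 185 reactions of the class form, a single barrier moves by a median of 1.6 kcal/mol, the gap of a pair by a median of 0.4 kcal/mol, signs left aside; eight of ten gaps keep within 0.7 kcal/mol; among the 127 pairs with a called gap at B3LYP-D3(BJ)/def2-SVP the order is the same at B3LYP-D3(BJ)/def2-TZVP for 115, the other way round for none and too close to call for 12; this pair is one of those counted.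

Should a further pair of this class come up, carry the gap over from B3LYP-D3(BJ)/def2-SVP to B3LYP-D3(BJ)/def2-TZVP unchanged and allow 0.7 kcal/mol, which covers eight cases of ten; a barrier by itself moves by 1.6 kcal/mol in the median, at least twice as far as a gap (0.4 kcal/mol); the 0.7 kcal/mol comes from the spread of the gaps' moves and holds nothing of the error of either level.

Worked on this pair: a move of 1.6 kcal/mol, beyond the 0.7 kcal/mol that eight of ten keep; at B3LYP-D3(BJ)/def2-SVP the two are too close to call; at B3LYP-D3(BJ)/def2-TZVP the (methoxycarbonyl)methyl member has the lower barrier.

How often such an estimate holds was counted on some computed cases of the class; for further cases it may hold less often.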